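The bonds to be made and broken stand between named atoms in the reaction as drawn: `c1cncc([C:8]2([N+:6](=[O:1])[O-:5])CCC[CH2:9]2)c1>>[O:1]=[N:6][OH:5].c1cncc([C:8]2=[CH:9]CCC2)c1`. The step drawn here, read from left to right, is a five-centre loss of nitrous acid from a nitroalkane. One bond is new on the product side, H9-O5, and two are gone, H9-C9 and C8-N6. The reactant is a single molecule, a cyclopentane ring whose carbon C8 bears both the nitro group and a pyridine ring, attached through a carbon separated from the pyridine nitrogen by one further ring carbon. C8 carries no hydrogen as drawn. C9, bonded to C8 within the cyclopentane ring, is a methylene carbon, and H9 is one of its two hydrogens. The nitro group is bound to C8 through N6, which carries a formal positive charge, while O5 carries the formal negative charge. The five atoms at the changing bonds form a chain in the reactant, running from H9 through C9, C8 and N6 to O5. The product side holds two molecules. One is nitrous acid, in which the former H9 is bound to O5 and no atom carries a formal charge. The other is a cyclopentene ring with the pyridine ring on C8. C9-C8 rises to a double bond, and C9 carries a single hydrogen. For both reaction energies the reactant side's energy is taken off the product side's: a difference between the separate, relaxed molecules of the two sides; throughout this class one molecule becomes two; energies, geometries and harmonic frequencies alike come from B3LYP-D3(BJ)/def2-SVP, gas phase; each species counts as an ideal gas at 1 atm, 298.15 K; what is called the entropy term is minus the temperature times the change of entropy: plus where entropy is lost, minus where it is gained. This step's reaction energy is 20.5 kcal/mol in electronic energy and 4.8 kcal/mol in free energy: a correction of -15.7 kcal/mol. The entropy term alone comes to -12.5 kcal/mol: two molecules move and turn freely where one did, and what was vibration is now free motion; zero-point energy and thermal enthalpy make up the other -3.2 kcal/mol of the correction. Across all classes, over 8,900 computed steps in which one molecule becomes two (none larger than 27 non-hydrogen atoms), the corrections have -15.2 kcal/mol as their median, and four in five of them lie from -17.1 kcal/mol to -13.4 kcal/mol; for a similar step of a class not counted here the rule by the count of molecules says: take 15.2 kcal/mol off its electronic reaction energy; margin 1.9 kcal/mol. The margin is too narrow for some kinds of splitting, though, which take off about 18 kcal/mol. In this one class 94 steps are counted: median correction -16.6 kcal/mol, four fifths of them between -17.7 kcal/mol and -15.7 kcal/mol; the step told here stands at the upper end of that range. The reaction energy in free energy of a further step of this class is estimated as its electronic reaction energy less 16.6 kcal/mol, the margin being 1.1 kcal/mol (how far that range reaches from its median: at least four in five of the counted steps stay within that margin); the margins told here describe the correction's spread, not the reaction energy's accuracy. This step by the count of molecules: 5.3 kcal/mol, against 4.8 kcal/mol from the calculation, a gap of 0.5 kcal/mol, inside the count's margin of 1.9 kcal/mol. Worked with the class's median, 20.5 kcal/mol less 16.6 kcal/mol comes to 3.9 kcal/mol, which lies 0.9 kcal/mol from the computed 4.8 kcal/mol, inside the class's margin of 1.1 kcal/mol; here the rule by the count of molecules comes nearer.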